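Read from the drawing, the step `CC(C)Cc1ccc(-[c:1]2[n:5][s:8][c:4](=O)[o:2]2)cc1>>CC(C)Cc1ccc([C:1]#[N+:5][S-:8])cc1.O=[C:4]=[O:2]` has one substituent on each carbon of its ring. C1 bears a benzene ring with an isobutyl group para to the point of attachment, and C4 bears an exocyclic oxygen, drawn as a carbonyl group. Next to C1 stand N5 and O2; next to C4 stand S8 and O2, so O2 bridges the two carbons and N5 is bonded to S8. N5 and S8 carry no substituent, and neither does O2. The ring is five-membered and holds two carbons, one nitrogen, one sulfur and one oxygen.

The right-hand side of the arrow shows two molecules. One is carbon dioxide, built from C4, O2 and the exocyclic oxygen. The other is an open chain of C1, N5 and S8, still bearing the aryl group on C1, with a formal positive charge on N5 and a formal negative charge on S8. Two bonds of the ring must break to give this pair: C1-O2 and S8-C4. Every bond in the two products joins atoms that are already bonded in the reactant. What changes at the remaining ring bonds is their order: C4-O2 rises to a double bond, and C1-N5 is drawn as a triple bond in the product. The cuts fall at two places in the ring and divide it into a piece of two ring atoms and a piece of three. What the drawing leaves open is the height of the barrier that separates the ring from the two fragments.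

Each number in a solvent rests on single points at the gas-phase geometries, in electronic energy at B3LYP-D3(BJ)/def2-SVP, and is set against the gas phase; the barrier is counted from the minimum at the reactant end of the path; up to 0.5 kcal/mol counts as about the same. For this cleavage the calculation finds a barrier of 33.5 kcal/mol in the gas phase. C1 keeps its aryl group on both sides of the arrow. With the conductor-like model, acetonitrile lowers the barrier by 1.4 kcal/mol; toluene lowers it by 0.7 kcal/mol. With SMD, acetonitrile lowers the barrier by 1.7 kcal/mol; toluene lowers it by 1.0 kcal/mol. The conductor-like model and SMD lie within 0.5 kcal/mol of each other in the barrier, for each solvent. C4 ends in a molecule with two oxygens, O2 and the exocyclic one. The charges are IAO charges. The labelled atoms are the ring atoms as drawn, C1 with the aryl group, N5, S8, C4 with the exocyclic oxygen, and O2; at them C1-O2 and S8-C4 break, while C4-O2 and C1-N5 change in order. At the transition state the labelled atoms bear 0.19 e less charge, signs aside, than at the reactant end of the path. Of every 100 steps computed alike whose labelled atoms bear over 0.10 e less charge, signs aside, at the transition state, acetonitrile in the conductor-like model lowers the barrier in 31, leaves it about the same in 35 and raises it in 34: this step is one of the 31 with the lower barrier; in SMD acetonitrile lowers this step's barrier. With the geometries unchanged, a better level, ωB97M-V/def2-TZVP, gives this step a gas-phase barrier of 41.0 kcal/mol.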